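In `CCC(=O)[C:7](/[CH:5]=[CH:3]\[CH:8]=[CH2:1])=[C:2]=[O:9]>>CCC(=O)[C:7]1=[CH:5][CH:3]=[CH:8][CH2:1][C:2]1=[O:9]`, the bond to make is C2-C1, and the double bonds to give up are C2-C7, C5-C3 and C8-C1. As drawn, from left to right, this step is a six-electron ring closure of a dienylketene to a cyclohexa-2,4-dienone.

On the left stands `[CH2:1]=[CH:8]/[CH:3]=[CH:5]\[C:7](=[C:2]=[O:9])C(=O)CC`, an open chain with a ketene at one end. C2 is double-bonded to O9 and to C7, and it carries no hydrogen. C7 has no hydrogen either: it bears the propanoyl group, a ketone side chain, and the diene chain of C5, C3, C8 and C1, drawn cis across C5-C3. C5, C3 and C8 carry one hydrogen each, and C1 is a methylene end with two.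

On the right stands `CCC(=O)[C:7]1=[CH:5][CH:3]=[CH:8][CH2:1][C:2]1=[O:9]`, a six-membered ring with one side chain. The ring runs C7, C5, C3, C8, C1, C2 and back to C7. C2-C1 is the new bond that closes it, and it joins the ketene carbon to the methylene end. C7-C5 rises to a double bond, and C3-C8 rises to a double bond. C2 is now a ring ketone carbon, bonded to O9, C7 and C1. Next to it, C7 holds the propanoyl group, which puts two ketone groups on either side of that ring carbon.

A reaction energy is the difference between the reactant and the product, each at its lowest located minimum; the geometries come from B3LYP-D3(BJ)/def2-SVP and stay the same at both levels; all energies are electronic energies in the gas phase. This step's reaction energy reads -23.3 kcal/mol at B3LYP-D3(BJ)/def2-SVP and -19.3 kcal/mol at B3LYP-D3(BJ)/def2-TZVP: a shift of +4.0 kcal/mol. For this class (127 counted steps), the shift has its median at +3.3 kcal/mol; +2.5 kcal/mol to +4.2 kcal/mol holds eight of ten; this step is among those counted and lies inside that span. On a further step of the class, the class's rule gives that step's reaction energy at B3LYP-D3(BJ)/def2-TZVP as the one at B3LYP-D3(BJ)/def2-SVP plus 3.3 kcal/mol, with a margin of 0.9 kcal/mol, as far as that span reaches from the median; the margin tells how well the one level can stand in for the other in this class, not how accurate either is. Applied to this step, the rule turns -23.3 kcal/mol into -20.0 kcal/mol (plus 3.3 kcal/mol); the calculation at B3LYP-D3(BJ)/def2-TZVP has -19.3 kcal/mol; the two values lie 0.7 kcal/mol apart, inside the margin.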